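`C[BH-:4](C)[N+:7](C1CCC1)=[CH2:2]>>C[B:4](C)[N:7](C1CCC1)[CH3:2]`

`C[BH-:4](C)[N+:7](c1cccc(Cl)c1)=[CH2:2]>>C[B:4](C)[N:7](c1cccc(Cl)c1)[CH3:2]`

Taken from left to right as drawn, the one reaction is a hydride shift from boron to carbon in the Lewis adduct of a borane and an imine and so is the other.

The two structures differ in one place: the group on N7 is a cyclobutyl ring in the cyclobutyl member and a 3-chlorophenyl ring in the 3-chlorophenyl member. On the left-hand side of each reaction stands one molecule: B4 carries two methyl groups and H4 and has a formal negative charge, and N7, with a formal positive charge, is bonded to B4 and doubly bonded to the methylene carbon C2. On the right-hand side stands one neutral molecule: B4 has three substituents, the two methyl groups and N7, and C2 is a methyl group on N7 that holds the former H4. In both members H4-C2 forms, B4-H4 breaks and C2-N7 drops to a single bond, and both formal charges are gone. The changed group is attached through one ring carbon directly to N7 on both sides of each reaction, and N7 is an atom whose bonds change. This ring carbon stands two bonds from C2 and two bonds from B4. In the 3-chlorophenyl member the chlorine atom stands further off, on the third ring position counted from the carbon bonded to N7.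

A reaction energy is, for both members, the difference between the reactant and the product, each at its lowest located minimum, left-hand side subtracted from right-hand side; the same structures, those optimised in the gas phase, are used in both media; which member has the lower, that is the more negative, reaction energy is said only for differences above 1.0 kcal/mol; only the medium changes; the reaction energies stay electronic and at B3LYP-D3(BJ)/def2-SVP.

Taken in the gas phase, the reaction energy is -35.0 kcal/mol in the cyclobutyl member's case and -37.9 kcal/mol in the 3-chlorophenyl member's; the 3-chlorophenyl member's reaction energy is the lower of the two, by 2.9 kcal/mol.

The reaction energies in a conductor-like polarizable continuum model of acetonitrile are -29.6 kcal/mol (the cyclobutyl member) and -33.6 kcal/mol (the 3-chlorophenyl member); the 3-chlorophenyl member's reaction energy is the lower of the two, by 4.0 kcal/mol.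

On paper, the 3-chlorophenyl member's reaction forwards and the cyclobutyl member's backwards add up to an exchange, whose energy is the 3-chlorophenyl member's reaction energy less the cyclobutyl member's.

Putting the conductor-like model of acetonitrile in place of the gas phase shifts the cyclobutyl member's reaction energy by +5.4 kcal/mol and the 3-chlorophenyl member's by +4.3 kcal/mol; the difference between the two changes by 1.1 kcal/mol, from -2.9 kcal/mol to -4.0 kcal/mol.

From 80 reactions of this class 115 pairs were formed and counted: signs aside, the median is 5.5 kcal/mol for a reaction energy's shift and 0.6 kcal/mol for a difference's change, and 1.0 kcal/mol bounds the change in eight pairs out of ten; a lower member can be named in the gas phase in 79 pairs: in the conductor-like model of acetonitrile the same member is lower in 69, the other in none, and the call is too close in 10; this pair was itself counted.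

Looking ahead to the next pair of this class, the difference in the conductor-like model of acetonitrile can be put equal to the one in the gas phase, a rule that is off by 1.0 kcal/mol or less eight times out of ten; the lower member stays the lower in 69 of 79 pairs that can be ranked; one reaction energy alone shifts by 5.5 kcal/mol in the median, at least double the 0.6 kcal/mol of a difference; whether the continuum model is right in itself, these counts do not say.

In this pair the difference changes by 1.1 kcal/mol, outside the rule's 1.0 kcal/mol; the 3-chlorophenyl member stays the lower member, in the gas phase and in the conductor-like model of acetonitrile.

How often such an estimate holds was counted on some computed cases of the class; for further cases it may hold less often.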